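`O=C1CC[CH:3]=[C:2]1Br.C1CC1[C:9](=[O:4])[O:6][OH:7]`

Start with what you can see. The first molecule is a ring of five atoms with a ketone in it. C2 carries the bromine and sits next to the ketone carbon, C3 carries a hydrogen, and the two share the double bond. What about the second molecule? C9 carries a cyclopropyl group and O4, and the chain of O6, O7 and H7 hangs from it. Here is the step as drawn: `O=C1CC[CH:3]=[C:2]1Br.C1CC1[C:9](=[O:4])[O:6][OH:7]>>O=C1CC[C@@H:3]2[C@@:2]1(Br)[O:7]2.C1CC1[C:9]([OH:4])=[O:6]`. Which bonds change? C3-O7, C2-O7 and H7-O4 form, while O7-H7 and O7-O6 break. C3-C2 drops to a single bond, C9-O4 drops to a single bond, and O6-C9 rises to a double bond.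

As drawn, from left to right, this step is an epoxidation of an alkene by a peracid (the Prilezhaev reaction).

What might you predict from these structures alone? The forecaster reasoned that an electrophilic oxygen attacks the double bond. It reasoned that the ketone and the bromine draw electron density out of that bond, so the barrier should stand above that of a plain cyclic alkene. The forecaster argued that a weak oxygen-oxygen bond and a carbon-carbon pi bond are traded for two strong carbon-oxygen sigma bonds, so the reaction should release a great deal of energy. Lost conjugation of the ketone should trim that release somewhat.

Now for the numbers, with one convention: unless the sentence names something else, read every energy as electronic energy at ωB97M-V/def2-TZVP on geometries from B3LYP-D3(BJ)/def2-SVP in the gas phase and every barrier as measured from the separated molecules. The calculation puts the saddle point at a barrier of 28.5 kcal/mol in electronic energy above the separated molecules at ωB97M-V/def2-TZVP//B3LYP-D3(BJ)/def2-SVP in the gas phase. On the height of that saddle point, the blind forecast of 24.0 kcal/mol for the barrier in electronic energy above the separated molecules at ωB97M-V/def2-TZVP//B3LYP-D3(BJ)/def2-SVP in the gas phase lies 4.5 kcal/mol under the calculated value.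

Is that the only way to state the barrier? Go through the kinds of energy one at a time. Zero-point energy is the vibrational energy that a molecule keeps even at absolute zero. Include it and you have a barrier of 28.5 kcal/mol in electronic energy with zero-point energy above the separated molecules at ωB97M-V/def2-TZVP//B3LYP-D3(BJ)/def2-SVP in the gas phase. Enthalpy comes next, with a barrier of 28.4 kcal/mol in enthalpy above the separated molecules at ωB97M-V/def2-TZVP//B3LYP-D3(BJ)/def2-SVP in the gas phase. The step to free energy brings you to a barrier of 40.4 kcal/mol in free energy (harmonic, 1 atm) above the separated molecules at ωB97M-V/def2-TZVP//B3LYP-D3(BJ)/def2-SVP in the gas phase. Treat the low modes differently and you reach a barrier of 41.9 kcal/mol in free energy (low modes after Grimme, 1 atm) above the separated molecules at ωB97M-V/def2-TZVP//B3LYP-D3(BJ)/def2-SVP in the gas phase. Now change the standard state, and the harmonic treatment shows a barrier of 38.6 kcal/mol in free energy (harmonic, 1 M) above the separated molecules at ωB97M-V/def2-TZVP//B3LYP-D3(BJ)/def2-SVP in the gas phase. The other treatment of the low modes shows a barrier of 40.0 kcal/mol in free energy (low modes after Grimme, 1 M) above the separated molecules at ωB97M-V/def2-TZVP//B3LYP-D3(BJ)/def2-SVP in the gas phase.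

And from where do you count? Move the start of the count and the saddle point stands at a barrier of 33.6 kcal/mol in electronic energy above the complex of the two partners at ωB97M-V/def2-TZVP//B3LYP-D3(BJ)/def2-SVP in the gas phase. The same start in free energy yields a barrier of 35.7 kcal/mol in free energy (harmonic, 1 M) above the complex of the two partners at ωB97M-V/def2-TZVP//B3LYP-D3(BJ)/def2-SVP in the gas phase. Comparing the two zeros, counted from the complex of the two partners the barrier in electronic energy at B3LYP-D3(BJ)/def2-SVP in the gas phase is 7.5 kcal/mol higher than counted from the separated molecules. Keep basis-set superposition in mind: with a double-zeta basis, partners that sit close use each other's basis functions, so the complex and the saddle point both come out a few kcal/mol too low relative to the separated molecules.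

Where does the step lead?

The step has a reaction energy that comes to -45.1 kcal/mol in electronic energy between the separate, relaxed molecules of the two sides at ωB97M-V/def2-TZVP//B3LYP-D3(BJ)/def2-SVP in the gas phase. The blind forecast of -46.0 kcal/mol for the reaction energy in electronic energy between the separate, relaxed molecules of the two sides at ωB97M-V/def2-TZVP//B3LYP-D3(BJ)/def2-SVP in the gas phase lies 0.9 kcal/mol under the calculated value and counts as a hit. The path has a reaction energy that comes to -47.7 kcal/mol in electronic energy between the minima at the two ends of the path at ωB97M-V/def2-TZVP//B3LYP-D3(BJ)/def2-SVP in the gas phase. It also has a reaction energy that comes to -47.0 kcal/mol in electronic energy between the minima at the two ends of the path at B3LYP-D3(BJ)/def2-SVP in the gas phase.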